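I put myself in the forecaster's seat and look at `F[C:5](=[CH2:1])[CH2:3][CH2:7][C:6](F)=[CH2:9]` next to `F[C:5]([CH2:1][CH2:9][C:6](F)=[CH2:7])=[CH2:3]`. The forecaster reasoned that the two sides are one compound with the labels permuted. It reasoned that a path between two identical ends should have its top at the midpoint. The forming bond and the breaking bond should then have equal lengths at that top.

Let me fix the bookkeeping for myself. The reaction is `F[C:5](=[CH2:1])[CH2:3][CH2:7][C:6](F)=[CH2:9]>>F[C:5]([CH2:1][CH2:9][C:6](F)=[CH2:7])=[CH2:3]`. C3-C7 breaks. C1-C9 forms. C5-C3 rises to a double bond, and C7-C6 rises to a double bond. C1-C5 drops to a single bond, and C6-C9 drops to a single bond. Six carbons take part, and they make the ring of the transition state. Its shape is a boat. One fluorine sits on C5, the other on C6. Each of these two carbons is the middle atom of a three-carbon unit. Good. That much I can read off the drawing.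

Now the fluorines, as the forecaster saw them. The forecaster argued that the middle carbons would take on the radical-like character of the six-membered array. It thought that fluorine would be at ease on a carbon with reduced double-bond character. The forecaster concluded that the transition state should be pulled tight, with short distances between the two three-carbon units. The same argument should, it thought, bring the barrier down somewhat.

Then the boat. The forecaster pictured the two units eclipsed, with the middle carbons and their fluorines brought close. It expected this to cost energy against a chair arrangement. The forecaster assumed a chair barrier for this diene and added the boat penalty, and that was how it reached its barrier guess. For the two partial bonds it guessed one common length, kept short on account of the expected tightening.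

That is the forecast. I commit to it and move to the calculation.

What does the path look like? As the calculation has it, the path runs in one stage. Next question: how far apart are the ends of the two units at the top? The saddle point shows C1-C9 at 2.16 Å and C3-C7 at 2.16 Å at the transition state. For scale, the bond that is given up starts from a C3-C7 distance of 1.54 Å at the reactant end of the path, and the new bond ends at a C1-C9 distance of 1.54 Å at the product end of the path.

Now the bonding at the top. One convention to set down: by bond order is meant the Wiberg bond order in the IAO basis, by charge the IAO charge, at B3LYP-D3(BJ)/def2-SVP. The calculation gives C1-C9 with a bond order of 0.43 at the transition state and C3-C7 with a bond order of 0.43. Around the ring I find C5-C3 with a bond order of 1.42 and C1-C5 with a bond order of 1.42. The other unit has C7-C6 with a bond order of 1.42 and C6-C9 with a bond order of 1.42. On the position along the change, on average the two forming and breaking bonds stand at 50% of their change in bond order.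

The charges on the four end carbons are worth a look too. The calculation gives a charge of -0.37 e on C1 at the reactant end of the path and a charge of -0.26 e on C3. At the top it gives a charge of -0.30 e on C1 at the transition state and a charge of -0.30 e on C3.

Now the energy. The convention comes before any value: energies are given in electronic energy at ωB97M-V/def2-TZVP//B3LYP-D3(BJ)/def2-SVP in the gas phase, unless something else is named, and a barrier is counted from the reactant at its lowest located minimum. The two sides are the same compound, and the calculation gives a reaction energy of 0.0 kcal/mol in electronic energy between the separate, relaxed molecules of the two sides at ωB97M-V/def2-TZVP//B3LYP-D3(BJ)/def2-SVP in the gas phase. How high is the top? The calculation gives a barrier of 47.2 kcal/mol in electronic energy above the reactant at its lowest located minimum at ωB97M-V/def2-TZVP//B3LYP-D3(BJ)/def2-SVP in the gas phase. How does the value depend on the method? The answer of the calculation is that on this one geometry the barrier in electronic energy above the reactant at its lowest located minimum in the gas phase comes to 40.9 kcal/mol at B3LYP-D3(BJ)/def2-SVP, 40.2 kcal/mol at B3LYP-D3(BJ)/def2-TZVP, 46.9 kcal/mol at ωB97X-D/6-311+G(d,p), 47.9 kcal/mol at ωB97X-D/def2-SVP and 47.2 kcal/mol at ωB97M-V/def2-TZVP. And a polar medium? According to the calculation, going from the gas phase to the SMD (solvation model based on density) continuum model of acetonitrile at B3LYP-D3(BJ)/def2-SVP, in electronic energy, lowers the barrier by 1.5 kcal/mol.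

Now I go through the guesses one by one. On where the top sits: the blind forecast that the transition state would be central holds: this is a central transition state. On the new bond: the blind forecast of 1.98 Å for C1-C9 at the transition state came out 0.18 Å too short. On the bond being given up: the forecast of 1.98 Å for C3-C7 came out 0.18 Å too short. On the height: the blind forecast of 39.0 kcal/mol for the barrier in electronic energy above the reactant at its lowest located minimum at ωB97M-V/def2-TZVP//B3LYP-D3(BJ)/def2-SVP in the gas phase came out 8.2 kcal/mol too low.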